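The step is drawn as `c1c(c([c:5]c(OC[CH:2]=[CH2:8])n1)N1CC[C@H]([C@@H](C1)C)Oc1ccc(N2[C@H]([C@H](C)C(C(F)(F)F)=N2)CC(=O)O)cc1)Cl>>FC(F)(C1=NN([C@@H](CC(O)=O)[C@@H]1C)c1ccc(cc1)O[C@H]1[C@H](C)CN(CC1)c1[c:5]2[C@H:2]([CH2:8])COc2ncc1Cl)F`. C5 is a pyridine carbon with an unpaired electron and no substituent. One ring neighbour of C5 carries the allyloxy group, the other carries the piperidine nitrogen, and the chlorine stands on the next ring carbon beyond that one. Within the allyloxy group, the oxygen is joined to a methylene carbon, that carbon to C2, and C2 by a double bond to the terminal C8. C2 bears one hydrogen and C8 bears two. The product holds a new ring of five atoms: two pyridine carbons, the oxygen, the methylene carbon and the carbon that carries the exocyclic methylene group. The change drawn is a closure of a five-membered ring by an aryl radical at an allyl group. C2-C5 forms, C8-C2 becomes a single bond, and C8 in the product bears the unpaired electron. How far apart are C2 and C5 in the transition state, and what is the C8-C2 distance there? As a reference for the alkene unit, the computation gives C8-C2 of length 1.32 Å at the start of the path. Bond making appears in a C2-C5 distance of 2.25 Å at the saddle, with a C8-C2 length of 1.35 Å at the transition state. The new ring carries C2-C5 of length 1.54 Å at the path's end, with C8-C2 of length 1.48 Å at the path's end. How high is the barrier, and where does the step finish in energy? A neural network potential named OrbMol v2 provided energies and coordinates. For the energies, gas-phase free energy (298 K and 1 atm, low modes after Grimme) is meant, counted from the starting minimum. The step has a 4.5 kcal/mol barrier. The energy balance comes out as a -25.6 kcal/mol reaction energy from start to end of the path. The barrier rests on a single starting conformer. The potential approximates ωB97M-V in def2-TZVPD.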